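How high is the barrier of this step in two kinds of calculation, and what do I allow for on a next step of its class?

Look at what the drawing carries at each reacting atom: `C[C:1]#[N+:8][CH2-:5].COC(=O)C[C:2](C)=[CH2:3]>>COC(=O)C[C@@:2]1(C)[CH2:5][N:8]=[C:1](C)[CH2:3]1`. As drawn, from left to right, this step is a 1,3-dipolar cycloaddition of a nitrile ylide to an alkene.

In the nitrile ylide, C1 carries a methyl group and is triple-bonded to N8, the atom with the formal positive charge. N8 also holds C5, a methylene carbon with the formal negative charge. The alkene is a methyl ester whose chain ends in a double bond between C2 and C3. C3 is a methylene end with two hydrogens, while C2 bears a methyl group and a methylene link to the ester carbonyl. Two bonds form: C1-C3 joins the nitrile carbon to the methylene end of the alkene, and C5-C2 joins the ylide's methylene carbon to the substituted alkene carbon. C3-C2 drops to a single bond. The product has a new ring of five atoms, made up of C2, C5, N8, C1 and C3, and its formal charges are gone. N8 now bears a double bond to C1, and C2 bears four carbon neighbours.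

Counted from the separated molecules: electronic energies, gas phase, geometries from B3LYP-D3(BJ)/def2-SVP throughout. 12.4 kcal/mol at B3LYP/def2-SVP, 5.1 kcal/mol at B3LYP-D3(BJ)/def2-SVP: this step's barrier moves by -7.3 kcal/mol between the two. In its class 250 steps are computed alike, median move -7.2 kcal/mol; eight of ten moves range from -8.7 kcal/mol to -6.1 kcal/mol: this step lies inside that span. What carries over to a next step computed alike is the barrier at B3LYP/def2-SVP plus the class's median, with an allowance of 1.5 kcal/mol, as an estimate of the barrier at B3LYP-D3(BJ)/def2-SVP: in eight of ten cases or more a counted step stayed within the allowance. Taken as it is, this step's barrier at B3LYP/def2-SVP misses the one at B3LYP-D3(BJ)/def2-SVP by 7.3 kcal/mol; the sum comes to 5.2 kcal/mol with the median, 0.1 kcal/mol away: within the allowance. This step belongs to the 250 steps counted.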